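Before any number, what can actually be seen in the drawings? The first partner, `Br[c:8]1[cH:5][cH:4]o[cH:9]1`, is a five-membered ring in which C4 and C9 both stand next to the ring oxygen, and bromine sits on C8, the neighbour of C9. In `O=C/[CH:7]=[CH:2]/C(F)(F)F` the aldehyde group sits on C7 and the trifluoromethyl group on C2. In `O=C/[CH:7]=[CH:2]/Cl` the aldehyde group is unchanged, and chlorine takes the place of the trifluoromethyl group on C2. Two bonds must form, C4-C7 and C9-C2. The one change therefore stands directly on an atom that gains a bond. Both transition states have the reacting atoms in a ring of six atoms and are endo, with the aldehyde group s-cis to the reacting double bond beside it.

What could be foreseen from this alone? The forecaster reasoned that the trifluoromethyl group would withdraw through the sigma framework alone. It reasoned that chlorine would offset part of its own pull by donating a little of its lone pair into the double bond. The forecaster expected the empty orbital of the conjugated aldehyde to lie lower with the trifluoromethyl group. The forecaster concluded that this electronic advantage should outweigh the cost of a larger group at C2, and that the trifluoromethyl member would have the lower barrier. The forecaster guessed a size for the gap as well.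

Here barriers are counted from the separated molecules; unless something else is named they are given in electronic energy, in the gas phase, at ωB97M-V/def2-TZVP//B3LYP-D3(BJ)/def2-SVP. Take the direction of the effect. The blind forecast that the trifluoromethyl member would have the lower barrier holds: the barrier in electronic energy above the separated molecules at ωB97M-V/def2-TZVP//B3LYP-D3(BJ)/def2-SVP in the gas phase for the chloro member, 18.6 kcal/mol, is higher than that for the trifluoromethyl member, 14.0 kcal/mol. Next, its size: the blind forecast of 1.5 kcal/mol for the gap by which the trifluoromethyl member would lie below the other, both barriers taken in electronic energy above the separated molecules at ωB97M-V/def2-TZVP//B3LYP-D3(BJ)/def2-SVP in the gas phase, came out 3.1 kcal/mol too small. From one member to the other, the barrier in electronic energy above the separated molecules at ωB97M-V/def2-TZVP//B3LYP-D3(BJ)/def2-SVP in the gas phase of the chloro member lies 4.6 kcal/mol above that of the trifluoromethyl member.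

A barrier alone leaves the structures unexamined, so what do the two transition states look like? The bond orders are of Wiberg's kind, in the IAO basis and the charges are IAO charges, at B3LYP-D3(BJ)/def2-SVP. Which of the two new bonds has come further in each member? At the transition state of the trifluoromethyl member, C4-C7 is less advanced than C9-C2, and at the transition state of the chloro member, C4-C7 is less advanced than C9-C2. Where does each transition state stand along the path? The transition state is central in both members. What of the shares of bond change and the charges on the ring atoms? The two members are about the same in the share of its change in bond order that C4-C7 has made, the share of its change in bond order that C9-C2 has made, the charge on C4, the charge on C9 and the charge on C7, all at the transition state. That leaves the carbon that carries the varied group: the charge on C2 at the transition state of the trifluoromethyl member, -0.16 e, is more negative than that at the transition state of the chloro member, -0.10 e.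

Where does the step end? The reaction energy in electronic energy between the separate, relaxed molecules of the two sides at ωB97M-V/def2-TZVP//B3LYP-D3(BJ)/def2-SVP in the gas phase for the chloro member, -14.1 kcal/mol, is higher than that for the trifluoromethyl member, -17.8 kcal/mol. One check remains, with the method that supplied the geometries. The barrier in electronic energy above the separated molecules at B3LYP-D3(BJ)/def2-SVP in the gas phase for the chloro member, 13.9 kcal/mol, is higher than that for the trifluoromethyl member, 8.6 kcal/mol.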